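Student: How high is the barrier for this step, and what does its transition state look like?

Tutor: Let us take it as someone would who has only the structures. Seeing them, the forecaster reasoned that the nitro group would pull electron density out of the neighbouring double bond.

As drawn, from left to right, this step is a 1,3-dipolar cycloaddition of a nitrone to an alkene.

Partner A is `C=CC[N+:2](=[CH2:5])[O-:3]`, which bears N2, O3 and C5, and partner B is `C/[CH:1]=[CH:7]/[N+](=O)[O-]`, which bears C1 and C7. Read off the drawings, C5 is the methylene end of partner A, and O3 is its oxygen end. In partner B, C7 bears the nitro group and C1 bears the methyl group. Two bonds form, C5-C7 and O3-C1, and the product holds a five-membered ring of N2, C5, C7, C1 and O3.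

The forecaster expected a clearly asynchronous transition state from so polarized an alkene. It expected C5-C7 to have a length usual for a forming carbon-carbon bond, and O3-C1 should be substantially longer. The forecaster reasoned that the methyl group on C1 would add some resistance, and it judged the oxygen end to be the less reactive one, probably mistakenly, since the oxygen is a nitrone's nucleophilic end and this alkene is electron-poor. A strongly polarized and matched pair should also meet a low barrier. The forecaster concluded that both forming bonds would still be long, and that the transition state would sit early on the path.

Now let us go to the calculation, starting with the saddle point itself, which lies on the exo path and has its reacting atoms in a ring of five atoms. The optimised structure has a single imaginary frequency of 373i cm-1. Along the path the bonds change in one stage.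

Take the carbon-carbon bond now. The saddle point has a C5-C7 distance of 2.27 Å at the transition state. The forecast of 2.15 Å for C5-C7 is 0.12 Å shorter than the calculated value and counts as a hit.

The carbon-oxygen bond is the other one to measure, and here the structure has an O3-C1 distance of 1.94 Å. The forecast of 2.40 Å for O3-C1 is 0.46 Å longer than the calculated value.

For comparison, the path ends with a C5-C7 distance of 1.54 Å at the product end of the path and an O3-C1 distance of 1.45 Å.

How high is the climb to this structure? What follows is electronic energy at ωB97M-V/def2-TZVP on geometries from B3LYP-D3(BJ)/def2-SVP in the gas phase wherever nothing else is named, with each barrier counted from the separated molecules.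

Bending each partner into its shape at the saddle point has a price: The electronic distortion energy of partner A at B3LYP-D3(BJ)/def2-SVP in the gas phase, 12.5 kcal/mol, and that of partner B, 12.8 kcal/mol, are about the same. Against that price stands an electronic interaction energy of -23.9 kcal/mol between the two distorted partners at the transition state at B3LYP-D3(BJ)/def2-SVP in the gas phase. The climb itself comes out as a barrier in electronic energy above the separated molecules at ωB97M-V/def2-TZVP//B3LYP-D3(BJ)/def2-SVP in the gas phase that comes to 6.4 kcal/mol. The blind forecast of 11.0 kcal/mol for the barrier in electronic energy above the separated molecules at ωB97M-V/def2-TZVP//B3LYP-D3(BJ)/def2-SVP in the gas phase lies 4.6 kcal/mol over the calculated value.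

The step as a whole comes with a -34.7 kcal/mol reaction energy in electronic energy between the separate, relaxed molecules of the two sides at ωB97M-V/def2-TZVP//B3LYP-D3(BJ)/def2-SVP in the gas phase.

Among the frontier orbitals of the two partners, the gap from the HOMO of partner A to the LUMO of partner B at B3LYP-D3(BJ)/def2-SVP, 3.7 eV, is smaller than the gap from the HOMO of partner B to the LUMO of partner A at B3LYP-D3(BJ)/def2-SVP, 7.3 eV.

That leaves your second question, the look of the transition state, and for this we need a measure of bonding. By bond order is meant the Wiberg bond order in the IAO basis, by charge the IAO charge, at B3LYP-D3(BJ)/def2-SVP.

Among the new bonds, the bond order of C5-C7 at the transition state, 0.33, is smaller than that of O3-C1, 0.44. Expressed as progress, C5-C7 stands at 34% of its change in bond order at the transition state, and O3-C1 stands at 46% of its change in bond order. Of the bonds already present in the partners, the saddle point has a bond order of 1.44 for C5-N2, a bond order of 1.38 for C7-C1 and a bond order of 1.17 for N2-O3. Across the ring closure, the two forming bonds have made 40% of their change in bond order on average.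

Where on the path does this put the saddle point? The blind forecast that the transition state would be early does not hold: the transition state is central.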